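Student: When `CC1=CCC(=O)C1=O` rearranges to `CC(=C=O)C1CC1=O`, what does the route from one structure to the other look like, point by point?

Tutor: Let us begin at the reactant end, with every bond still as drawn. The labelled structure is `C[C:1]1=[CH:9]C[C:8](=O)[C:4]1=O`. It is a ring of five carbon atoms. C1 bears a methyl group and is joined by a double bond to C9. C9 is followed by a methylene carbon, and that one by C8, which is a carbonyl carbon. C8 is bonded to C4, the other carbonyl carbon, and C4 closes the ring back to C1. Now read the product, `C[C:1](=[C:4]=O)[CH:9]1C[C:8]1=O`. C4 is no longer attached to C8. It sits on C1 as a ketene carbon, doubly bonded both to C1 and to its oxygen. C8 has a new partner in C9, so C9, the methylene carbon and C8 make up a ring of three carbon atoms that keeps its carbonyl group.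

That gives the list of changes. C8-C9 forms. C4-C8 breaks. C4-C1 rises to a double bond. C1-C9 drops to a single bond. The reacting atoms C1, C4, C8 and C9 form a ring of four atoms at the transition state.

Three things are open. How high does the energy go? Where on the route does the transition state lie? How do C8-C9 and C4-C8 stand relative to each other as they change?

Two conventions are needed: by bond order is meant the Wiberg bond order in the IAO basis, by charge the IAO charge, and energies are given in electronic energy at B3LYP-D3(BJ)/def2-SVP in the gas phase, unless something else is named, and a barrier is counted from the minimum at the reactant end of the path.

Look at the distance from C8 to C9 across the ring, and at the link joining the two carbonyl carbons. 5% into the stretch of the path in which the bonds change, the electronic energy at B3LYP-D3(BJ)/def2-SVP in the gas phase stands at 34.3 kcal/mol above the minimum at the reactant end of the path; C8-C9 is 2.15 Å long (bond order 0.06), C4-C8 is 1.66 Å long (0.83).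

Next, how do the two bonds pace themselves? In the calculation, C4-C8 reaches half of its change at 48% of the stretch of the path in which the bonds change, and C8-C9 reaches half of its change at 54% of that stretch. As for the form of the route, the path has a single stage.

Then comes the top. On its location, the transition state lies at 56% of the stretch of the path in which the bonds change, and judged by how far the bond changes have come, the transition state is central. Keep your eye on the same two distances there: 56% into the stretch of the path in which the bonds change, the electronic energy at B3LYP-D3(BJ)/def2-SVP in the gas phase stands at 82.3 kcal/mol above the minimum at the reactant end of the path; C8-C9 is 1.83 Å long (bond order 0.50), C4-C8 is 2.06 Å long (0.33).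

For the height itself, the computed path has a barrier in electronic energy above the minimum at the reactant end of the path at B3LYP-D3(BJ)/def2-SVP in the gas phase that comes to 82.3 kcal/mol. A second energy on the same geometries yields a barrier in electronic energy above the minimum at the reactant end of the path at ωB97M-V/def2-TZVP//B3LYP-D3(BJ)/def2-SVP in the gas phase that comes to 84.7 kcal/mol.

What remains is the product side, where the ring of three carbon atoms and the ketene unit are to be looked for. 96% into the stretch of the path in which the bonds change, the electronic energy at B3LYP-D3(BJ)/def2-SVP in the gas phase stands at 58.6 kcal/mol above the minimum at the reactant end of the path; C8-C9 is 1.57 Å long (bond order 0.87), C4-C8 is 2.41 Å long (0.04).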